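`COC(=O)C[C:8]#[N+:3][S-:7].C/[CH:9]=[CH:4]\C=O`

What sits on the atoms that react? In each of the four reactions one partner carries the chain of C8, N3 and S7, drawn with a triple bond between C8 and N3, a formal positive charge on N3 and a formal negative charge on S7. The other partner is the same every time, `C/[CH:9]=[CH:4]\C=O`. Its double bond joins C9 and C4. C9 bears a methyl group and C4 bears the aldehyde group.

Which bonds change? Two bonds form, C8-C9 and S7-C4. C9-C4 drops to a single bond, and C8-N3 is drawn as a double bond in the product. For the (methoxycarbonyl)methyl member the whole change is `COC(=O)C[C:8]#[N+:3][S-:7].C/[CH:9]=[CH:4]\C=O>>COC(=O)C[C:8]1=[N:3][S:7][C@@H:4](C=O)[C@H:9]1C`. The product, `COC(=O)CC1=NS[C@@H](C=O)[C@H]1C`, holds a five-membered ring of sulfur, nitrogen and three carbons.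

What differs from member to member? The group on C8 and nothing else. In `COC(=O)C[C:8]#[N+:3][S-:7]` a methylene carbon stands on C8, and that methylene carries the ester group. In `CCC[C:8]#[N+:3][S-:7]` C8 bears a propyl group, a plain chain of three carbons. These two members put a saturated carbon on C8. In `Fc1ccccc1[C:8]#[N+:3][S-:7]` and `[S-:7][N+:3]#[C:8]c1ccc(Cl)cc1` a carbon of a six-membered ring stands on C8 instead. The 2-fluorophenyl member has its fluorine on the ring carbon next to the one bonded to C8. The 4-chlorophenyl member has its chlorine on the ring carbon opposite that one. In all four members the group lies at the C8 end of the chain, with N3 between C8 and S7.

What order of barriers should these groups give? The forecaster reasoned that the chain of C8, N3 and S7 would attack the other partner as the electron-rich part. It reasoned that the barrier would depend mostly on how high the filled orbital of that chain lay and on how far the group on C8 stabilised it before reaction. The forecaster expected that the propyl group would raise the filled orbital and offer no conjugation, and that this member should have the lowest barrier. The ester one carbon away should pull electron density inductively, and that pull would slow attack on C9. The forecaster thought that this unconjugated chain would stay close behind propyl. Both rings were expected to conjugate with the carbon-nitrogen triple bond and to stabilise the reactant, and that stabilisation should be partly lost as C8 bent at the transition state. The forecaster judged that this cost would outweigh any gain from the developing bond. The fluorine beside C8 would stand near the methyl on C9, and it should add a repulsion to that penalty. The forecaster expected that the barriers would rise in the order propyl, (methoxycarbonyl)methyl, 4-chlorophenyl, 2-fluorophenyl.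

How high are the four barriers? Energies are given in electronic energy at ωB97M-V/def2-TZVP//B3LYP-D3(BJ)/def2-SVP in the gas phase, unless something else is named, and a barrier is counted from the separated molecules. The blind forecast that the barriers would rise in the order the propyl member, the (methoxycarbonyl)methyl member, the 4-chlorophenyl member and the 2-fluorophenyl member stays open: the calculation does not settle it: in rising order of the barrier in electronic energy above the separated molecules at ωB97M-V/def2-TZVP//B3LYP-D3(BJ)/def2-SVP in the gas phase: the 2-fluorophenyl member, 6.8 kcal/mol, and the (methoxycarbonyl)methyl member, 6.9 kcal/mol, and the propyl member, 7.2 kcal/mol, and the 4-chlorophenyl member, 7.4 kcal/mol, about the same. Across the four groups on C8 the calculation gives a range of 0.6 kcal/mol between the lowest and the highest value of the barrier in electronic energy above the separated molecules at ωB97M-V/def2-TZVP//B3LYP-D3(BJ)/def2-SVP in the gas phase in the series.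

Which other quantity changes from member to member? The energy of the whole step is the one to ask about now. In rising order of the reaction energy in electronic energy between the separate, relaxed molecules of the two sides at ωB97M-V/def2-TZVP//B3LYP-D3(BJ)/def2-SVP in the gas phase: the (methoxycarbonyl)methyl member, -52.9 kcal/mol; the 2-fluorophenyl member, -48.9 kcal/mol, and the 4-chlorophenyl member, -48.8 kcal/mol, about the same; the propyl member, -47.7 kcal/mol.

The next question goes to the transition state, and for it by bond order is meant the Wiberg bond order in the IAO basis, at B3LYP-D3(BJ)/def2-SVP. The transition state is early in all four members.

How far has each new bond come there? Every member has two forming bonds to look at, and the two chains and the two rings can be taken in turn. C8-C9 has made 31% of its change in bond order at the transition state of the (methoxycarbonyl)methyl member, and S7-C4 has made 21% of its change in bond order. On the ring with fluorine, C8-C9 has made 33% of its change in bond order at the transition state of the 2-fluorophenyl member, and S7-C4 has made 23% of its change in bond order. On the ring with chlorine, C8-C9 has made 32% of its change in bond order at the transition state of the 4-chlorophenyl member, and S7-C4 has made 21% of its change in bond order. With the plain chain on C8, C8-C9 has made 33% of its change in bond order at the transition state of the propyl member, and S7-C4 has made 22% of its change in bond order.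

How evenly do the two forming bonds change in each member? The two members with a ring on C8 show a synchronicity of 0.81 at the transition state of the 2-fluorophenyl member and a synchronicity of 0.80 at the transition state of the 4-chlorophenyl member. The two members with a chain on C8 come with a synchronicity of 0.80 at the transition state of the (methoxycarbonyl)methyl member and a synchronicity of 0.80 at the transition state of the propyl member.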